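`Clc1ccc([C:11]2=[CH:1][C@H:9]3[CH:4]=[CH:6][C@@H:5]2[CH2:8][CH2:7]3)cc1`

Of the bonds C9-C7, C5-C8 and C8-C7, which have to be made and which broken in `Clc1ccc([C:11]2=[CH:1][C@H:9]3[CH:4]=[CH:6][C@@H:5]2[CH2:8][CH2:7]3)cc1>>Clc1ccc(-[c:11]2[cH:1][cH:9][cH:4][cH:6][cH:5]2)cc1.[CH2:8]=[CH2:7]`?

As drawn, from left to right, this step is a retro-Diels-Alder loss of an alkene from a bicyclooctadiene to an arene.

What is the molecule on the left? The reactant `Clc1ccc([C:11]2=[CH:1][C@H:9]3[CH:4]=[CH:6][C@@H:5]2[CH2:8][CH2:7]3)cc1` has two bridgehead carbons, C9 and C5, joined by three two-carbon bridges: C1-C11 and C6-C4, each drawn as a double bond, and C8-C7, drawn as a single bond.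

What stands on the right? Two separate molecules: the biaryl `Clc1ccc(-[c:11]2[cH:1][cH:9][cH:4][cH:6][cH:5]2)cc1`, in which C11, C1, C9, C4, C6 and C5 make up a six-carbon arene ring, and ethene, `[CH2:8]=[CH2:7]`, made of C8 and C7.

Which bonds are gone? C9-C7 and C5-C8 break, one at each bridgehead. C8-C7 rises to a double bond, and this pair of carbons leaves as ethene.

Which bonds are new? No pair of atoms is newly joined: each bond of the two products joins atoms already bonded in the reactant. In the ring of six carbons, C9-C1, C9-C4, C11-C5 and C5-C6 are single on the left and gain double-bond character, and C1-C11 and C6-C4 exchange their drawn double bonds for arene ring bonds.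

What sits at the reacting atoms? C11 carries the para-chlorophenyl group, and C5 is its neighbour at the bridgehead. C1, its partner in the bridge, carries one hydrogen and stands next to C9. C4 and C6 carry one hydrogen each, as do C9 and C5. C8 and C7 are methylene carbons.

Reaction energies are differences between the separate, relaxed molecules of the two sides; electronic energies in the gas phase are used throughout; one set of geometries, optimised at B3LYP-D3(BJ)/def2-SVP, serves both levels.

At B3LYP-D3(BJ)/def2-SVP this step's reaction energy is -1.9 kcal/mol; at ωB97M-V/def2-TZVP it is 1.4 kcal/mol, a shift of +3.3 kcal/mol; the two levels give the reaction energy opposite signs.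

Within the class, over 149 counted steps, shifts run from +2.4 kcal/mol to +5.3 kcal/mol in eight cases of ten, with a median of +3.6 kcal/mol; this step is among those counted and lies inside that span.

For a further step in this class, its reaction energy at B3LYP-D3(BJ)/def2-SVP plus 3.6 kcal/mol stands for the one at ωB97M-V/def2-TZVP; 1.7 kcal/mol is the margin, that span's farthest reach from its median; such a margin covers the move from one level to the other and says nothing of the error left at the second.

Applied to this step, the rule turns -1.9 kcal/mol into 1.7 kcal/mol (plus 3.6 kcal/mol); the calculation at ωB97M-V/def2-TZVP has 1.4 kcal/mol, a gap of 0.3 kcal/mol, inside the margin.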